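Which groups sit on the reacting atoms? All five members share the nitrone `[O-:8][N+:5]1=[CH:1]CCC1`. Its C1 bears one hydrogen and lies in a five-membered ring with N5, and N5 carries O8 with its negative charge. The alkene of the trifluoroacetyl member is `C[C:3](C)=[CH:7]C(=O)C(F)(F)F`. There C3 bears two methyl groups, and C7 bears one hydrogen and the trifluoroacetyl group. All five alkenes have the two methyl groups on C3 and the hydrogen on C7.

What happens to these atoms? Drawn for the trifluoroacetyl member, the step is `C1C[N+:5]([O-:8])=[CH:1]C1.C[C:3](C)=[CH:7]C(=O)C(F)(F)F>>C[C:3]1(C)[O:8][N:5]2CCC[C@@H:1]2[C@H:7]1C(=O)C(F)(F)F`. C1-C7 forms and O8-C3 forms, while C1-N5 drops to a single bond and C7-C3 drops to a single bond. C1, N5, O8, C3 and C7 make up a ring of five atoms at the transition state.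

What differs from member to member? The group on C7 is the one change. The trifluoroacetyl, trifluoromethyl and cyanomethyl groups are joined to C7 through carbon. That carbon is a carbonyl carbon in the trifluoroacetyl group, it bears three fluorines in the trifluoromethyl group, and in the cyanomethyl group it is a methylene carbon that carries the cyano group. The trifluoromethoxy group in `CC(C)=COC(F)(F)F` is joined through oxygen, and the nitro group in `CC(C)=C[N+](=O)[O-]` through nitrogen.

What would the structures lead one to expect? The forecaster reasoned that the nitrone would act as a nucleophilic dipole and that a group pulling electron density out of the double bond should lower the barrier. The forecaster expected that the nitro group would give the lowest barrier as the strongest acceptor and that the trifluoroacetyl group would sit just above it. The trifluoromethyl group should withdraw by induction alone and should land in the middle. The forecaster thought that the oxygen lone pair of the trifluoromethoxy group would donate into C7 and would place that member above trifluoromethyl. The cyanomethyl group was thought to give the highest barrier because C7 would feel only a faint pull through the saturated carbon.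

How high are the barriers? What follows is electronic energy at ωB97M-V/def2-TZVP on geometries from B3LYP-D3(BJ)/def2-SVP in the gas phase, with each barrier counted from the separated molecules, wherever nothing else is named. Each member's transition state is the exo one; the endo paths are not compared here. Concerning the order of the five, the blind forecast that the barriers would rise in the order the nitro member, the trifluoroacetyl member, the trifluoromethyl member, the trifluoromethoxy member and the cyanomethyl member does not hold: in rising order of the barrier in electronic energy above the separated molecules at ωB97M-V/def2-TZVP//B3LYP-D3(BJ)/def2-SVP in the gas phase: the trifluoroacetyl member, 3.2 kcal/mol; the nitro member, 4.9 kcal/mol; the trifluoromethyl member, 8.8 kcal/mol; the cyanomethyl member, 11.2 kcal/mol; the trifluoromethoxy member, 13.1 kcal/mol. The members span a range of 9.9 kcal/mol between the lowest and the highest value of the barrier in electronic energy above the separated molecules at ωB97M-V/def2-TZVP//B3LYP-D3(BJ)/def2-SVP in the gas phase in the series. Beside it stands a range of 8.2 kcal/mol between the lowest and the highest value of the barrier in electronic energy above the separated molecules at B3LYP-D3(BJ)/def2-SVP in the gas phase in the series.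

Now the reaction energies. In rising order of the reaction energy in electronic energy between the separate, relaxed molecules of the two sides at ωB97M-V/def2-TZVP//B3LYP-D3(BJ)/def2-SVP in the gas phase: the cyanomethyl member, -36.9 kcal/mol, and the trifluoromethyl member, -36.8 kcal/mol, and the nitro member, -36.3 kcal/mol, and the trifluoromethoxy member, -36.2 kcal/mol, about the same; the trifluoroacetyl member, -31.8 kcal/mol.

How evenly do the two forming bonds change? Bond orders are Wiberg bond orders in the IAO basis, at B3LYP-D3(BJ)/def2-SVP. In rising order of the synchronicity at the transition state: the trifluoroacetyl member, 0.69; the nitro member, 0.84; the trifluoromethoxy member, 0.94, and the cyanomethyl member, 0.95, and the trifluoromethyl member, 0.98, about the same. Bond by bond, O8-C3 is further along than C1-C7 at the transition state of the trifluoroacetyl member. Two other members read differently: O8-C3 and C1-C7 are about equally far along at the transition state of the trifluoromethyl member, and C1-C7 and O8-C3 are about equally far along at the transition state of the cyanomethyl member. The transition state of the trifluoroacetyl member is central, and the two forming bonds have made 44% of their change in bond order on average at the transition state of the trifluoroacetyl member. The transition state of the trifluoromethyl member is early, and the two forming bonds have made 39% of their change in bond order on average at the transition state of the trifluoromethyl member.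

Which distances stand at the transition state? For O8-C3, in rising order of the length of O8-C3 at the transition state: the trifluoroacetyl member, 1.79 Å; the nitro member, 1.91 Å; the trifluoromethyl member, 2.03 Å; the cyanomethyl member, 2.07 Å, and the trifluoromethoxy member, 2.09 Å, about the same. Does the O8-C3 distance at the transition state go along with the barrier?

Among the five members, in every pair that differs in both, the lower barrier in electronic energy above the separated molecules at ωB97M-V/def2-TZVP//B3LYP-D3(BJ)/def2-SVP in the gas phase goes with the shorter O8-C3 distance at the transition state; in one further pair the barrier differs though that distance does not.

The other forming bond is C1-C7. The optimised structures have C1-C7 at 2.31 Å at the transition state of the trifluoroacetyl member, C1-C7 at 2.19 Å at the transition state of the nitro member and C1-C7 at 2.21 Å at the transition state of the trifluoromethyl member. The remaining two have C1-C7 at 2.17 Å at the transition state of the cyanomethyl member and C1-C7 at 2.13 Å at the transition state of the trifluoromethoxy member. And does the C1-C7 distance at the transition state go along with the barrier?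

Among the five members, in every pair that differs in both, the lower barrier in electronic energy above the separated molecules at ωB97M-V/def2-TZVP//B3LYP-D3(BJ)/def2-SVP in the gas phase goes with the longer C1-C7 distance at the transition state; in two further pairs the barrier differs though that distance does not.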